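Notes to self on what "the barrier" means for this cycloaddition. Read the drawings: `[CH:6]#[N+:5][O-:2]` is a three-atom unit, C6, N5 and O2, with a formal plus on N5 and a formal minus on O2, and C6 carries only a hydrogen. Its partner `C=CC(=O)[CH:3]=[CH2:9]` has two vinyl arms on one ketone carbon. In the reacting arm C3 is attached to the carbonyl carbon and C9 is the free methylene end. The other arm takes no part. C6-C9 forms and O2-C3 forms, so a five-membered ring closes, giving `C=CC(=O)[C@@H:3]1[CH2:9][CH:6]=[N:5][O:2]1`. C9-C3 drops to a single bond, and C6-N5 drops from a triple to a double bond.

Before any numbers, the blind estimate. The forecaster reasoned that this small dipole should add to simple alkenes easily, and that the carbonyl group next to the alkene should ease the addition somewhat further. For the reaction energy the forecaster argued that two pi bonds would be traded for two sigma bonds in an unstrained ring. It reasoned that losing the conjugation of one vinyl arm with the ketone should give a part of that gain back.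

Convention for everything below: barriers are counted from the separated molecules; unless something else is named they are given in electronic energy, in the gas phase, at ωB97M-V/def2-TZVP//B3LYP-D3(BJ)/def2-SVP. At the saddle point, where the reacting atoms form a ring of five and the ketone's carbonyl group is s-cis to the reacting double bond, the calculation gives a barrier in electronic energy above the separated molecules at ωB97M-V/def2-TZVP//B3LYP-D3(BJ)/def2-SVP in the gas phase that comes to 10.2 kcal/mol. On the climb: the blind forecast of 12.5 kcal/mol for the barrier in electronic energy above the separated molecules at ωB97M-V/def2-TZVP//B3LYP-D3(BJ)/def2-SVP in the gas phase came out 2.3 kcal/mol too high. The blind forecast of -40.0 kcal/mol for the reaction energy in electronic energy between the separate, relaxed molecules of the two sides at ωB97M-V/def2-TZVP//B3LYP-D3(BJ)/def2-SVP in the gas phase came out 9.0 kcal/mol too high.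

Now the same saddle point in other kinds of energy. Zero-point energy comes next: going from electronic energy to electronic energy with zero-point energy at B3LYP-D3(BJ)/def2-SVP in the gas phase raises the barrier, counted from the separated molecules, by 1.5 kcal/mol. For the thermal step, going from electronic energy to enthalpy at B3LYP-D3(BJ)/def2-SVP in the gas phase moves the barrier, counted from the separated molecules, by 0.5 kcal/mol, which counts as about the same. The free energy is another matter, and here going from electronic energy to free energy (harmonic, 1 atm) at B3LYP-D3(BJ)/def2-SVP in the gas phase raises the barrier, counted from the separated molecules, by 11.9 kcal/mol. With the low modes handled after Grimme I get a barrier in free energy (low modes after Grimme, 1 atm) above the separated molecules at ωB97M-V/def2-TZVP//B3LYP-D3(BJ)/def2-SVP in the gas phase that comes to 22.5 kcal/mol.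

Last, the standard state. For dissolved species the convention is that every species is referred to a concentration of one mole per litre and not to the pressure of an ideal gas. Quoted that way, the step has a barrier in free energy (harmonic, 1 M) above the separated molecules at ωB97M-V/def2-TZVP//B3LYP-D3(BJ)/def2-SVP in the gas phase that comes to 20.2 kcal/mol.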